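`F/[CH:7]=[CH:1]/[CH:3]=[CH2:9].N#Cc1cccc([CH:6]=[O:4])c1`

Look at what sits on the reacting atoms. A fluorine stands on C7 at one end of the diene, and C9 at the other end is a bare methylene. The aldehyde carbon C6 carries a benzene ring with a cyano group in the meta position, and O4 is the carbonyl oxygen. Here is the step as drawn: `F/[CH:7]=[CH:1]/[CH:3]=[CH2:9].N#Cc1cccc([CH:6]=[O:4])c1>>N#Cc1cccc([C@H:6]2[CH2:9][CH:3]=[CH:1][C@@H:7](F)[O:4]2)c1`. As drawn, from left to right, this step is a hetero-Diels-Alder reaction of a diene with a heterodienophile.

Which bonds change? C9-C6 and C7-O4 form, and the product is a six-membered ring. C6-O4 drops to a single bond, C9-C3 and C1-C7 each drop to a single bond, and C3-C1 rises to a double bond. The transition state is endo, with a ring of six reacting atoms.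

How much energy should that take? The forecaster reasoned that an aldehyde would be a poor dienophile next to an activated alkene. It expected an uncatalysed carbonyl cycloaddition to need more energy than an all-carbon one. And what should the step release? The forecaster reasoned that two pi bonds would become two sigma bonds. It thought that giving up the strong carbon-oxygen double bond would hold back the energy released. It expected fluorine and oxygen on one carbon to help a little.

So what does the calculation say? For what comes now, the level is ωB97M-V/def2-TZVP//B3LYP-D3(BJ)/def2-SVP in the gas phase, the energies are given in electronic energy and a barrier is counted from the separated molecules, unless something else is named. The saddle point stands at a barrier of 20.6 kcal/mol in electronic energy above the separated molecules at ωB97M-V/def2-TZVP//B3LYP-D3(BJ)/def2-SVP in the gas phase. The blind forecast of 29.0 kcal/mol for the barrier in electronic energy above the separated molecules at ωB97M-V/def2-TZVP//B3LYP-D3(BJ)/def2-SVP in the gas phase turned out 8.4 kcal/mol too high.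

That same saddle point has other numbers beside it. Take zero-point energy and you have a barrier of 22.6 kcal/mol in electronic energy with zero-point energy above the separated molecules at ωB97M-V/def2-TZVP//B3LYP-D3(BJ)/def2-SVP in the gas phase. What about enthalpy? Here you meet a barrier of 21.6 kcal/mol in enthalpy above the separated molecules at ωB97M-V/def2-TZVP//B3LYP-D3(BJ)/def2-SVP in the gas phase. Free energy brings a barrier of 36.0 kcal/mol in free energy (harmonic, 1 atm) above the separated molecules at ωB97M-V/def2-TZVP//B3LYP-D3(BJ)/def2-SVP in the gas phase. Treat the low modes differently and you read a barrier of 36.9 kcal/mol in free energy (low modes after Grimme, 1 atm) above the separated molecules at ωB97M-V/def2-TZVP//B3LYP-D3(BJ)/def2-SVP in the gas phase.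

One choice remains. The standard state is the reference concentration at which each dissolved molecule is counted when a free energy is quoted, in place of a reference gas pressure. Change that reference and you arrive at a barrier of 34.1 kcal/mol in free energy (harmonic, 1 M) above the separated molecules at ωB97M-V/def2-TZVP//B3LYP-D3(BJ)/def2-SVP in the gas phase. The low-mode treatment on that reference gives a barrier of 35.0 kcal/mol in free energy (low modes after Grimme, 1 M) above the separated molecules at ωB97M-V/def2-TZVP//B3LYP-D3(BJ)/def2-SVP in the gas phase.

Where does the step lead? The path ends with a reaction energy that comes to -27.3 kcal/mol in electronic energy between the minima at the two ends of the path at ωB97M-V/def2-TZVP//B3LYP-D3(BJ)/def2-SVP in the gas phase. The geometry method has a reaction energy that comes to -24.0 kcal/mol in electronic energy between the minima at the two ends of the path at B3LYP-D3(BJ)/def2-SVP in the gas phase. The step also carries a reaction energy that comes to -30.1 kcal/mol in electronic energy between the separate, relaxed molecules of the two sides at ωB97M-V/def2-TZVP//B3LYP-D3(BJ)/def2-SVP in the gas phase. The blind forecast of -20.0 kcal/mol for the reaction energy in electronic energy between the separate, relaxed molecules of the two sides at ωB97M-V/def2-TZVP//B3LYP-D3(BJ)/def2-SVP in the gas phase turned out 10.1 kcal/mol too high.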